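`[Cl:5][C:7][Cl:9].CCOC(=O)C[C:3]#[CH:4]`

On the alkyne side of this drawing, the end carbon C4 carries a single hydrogen, and its neighbour C3 carries a methylene group that leads straight to an ethyl ester; on the other side, the carbene carbon C7 carries two chlorines, Cl5 and Cl9, and nothing else. The reaction as drawn is `[Cl:5][C:7][Cl:9].CCOC(=O)C[C:3]#[CH:4]>>CCOC(=O)C[C:3]1=[CH:4][C@:7]1([Cl:5])[Cl:9]`. As drawn, from left to right, this step is an addition of a singlet carbene to an alkyne (a cyclopropene forms).

The carbene `[Cl:5][C:7][Cl:9]` is one carbon, C7, with two bonds to chlorine and no hydrogen. The alkyne `[CH:4]#[C:3]CC(=O)OCC` has its triple bond at the end of the chain, between C3 and C4. From C3 the chain runs through the methylene group to the ester carbonyl carbon, two bonds away, and the ethyl group sits on the ester oxygen. The ester group keeps every bond it has as drawn. Nothing leaves in this step: every atom of both molecules ends up in the one molecule on the right of the arrow. Two bonds form, and both end at the same carbon: C7-C4 is a new bond and C7-C3 is a new bond. C4-C3 drops from a triple to a double bond. The two alkyne carbons differ, one with a hydrogen and one with the chain, and the carbene carbon joins both of them. The product holds a three-membered ring with one double bond in it. Of its ring atoms, C3 now bears the methylene group with the ester chain, C4 its hydrogen, and C7 both chlorines, Cl5 and Cl9.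

Gas phase, electronic energies, barriers from the complex of the two partners; the geometries come from B3LYP-D3(BJ)/def2-SVP. At B3LYP-D3(BJ)/def2-SVP the saddle point lies 2.8 kcal/mol below the separated molecules and above the complex to which they first bind, 6.9 kcal/mol below them: the barriers here count from that complex. Keep basis-set superposition in mind: with a double-zeta basis, partners that sit close use each other's basis functions, so the complex and the saddle point both come out a few kcal/mol too low relative to the separated molecules. At B3LYP-D3(BJ)/def2-SVP this step's barrier is 4.1 kcal/mol, at B3LYP-D3(BJ)/def2-TZVP 4.9 kcal/mol: a move by +0.8 kcal/mol. Its class, 111 steps computed alike, has a median of +0.6 kcal/mol for that change, with eight of ten from 0.0 kcal/mol to +1.1 kcal/mol: this step lies inside that span. A next step of this class computed alike: its barrier at B3LYP-D3(BJ)/def2-SVP plus the class's median, give or take 0.6 kcal/mol, is what to expect at B3LYP-D3(BJ)/def2-TZVP: it held in eight of ten or more of these steps. This step's own sum, 4.7 kcal/mol, misses its barrier at B3LYP-D3(BJ)/def2-TZVP by 0.2 kcal/mol: within the allowance; without the median added the miss is 0.8 kcal/mol; this step is itself among the 111 steps counted.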